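Take the two molecules as drawn, `C=C/[CH:5]=[N+:3](/C)[CH2-:7]` and `c1cc(C[C:4]#[CH:1])co1`. What sits on the atoms that will react? In the molecule with the nitrogen, N3 carries a methyl group and a formal positive charge, and it stands between two carbons. C7 is a bare methylene end with the formal negative charge, while C5 bears one hydrogen and a vinyl group. In the alkyne, C1 holds only its hydrogen, and C4 bears a methylene link to a furan ring.

Where is the fork? C5 and C7 must each bond to one alkyne carbon, and you can pair them in two ways. One way is `C=C/[CH:5]=[N+:3](/C)[CH2-:7].c1cc(C[C:4]#[CH:1])co1>>C=C[C@H:5]1[N:3](C)[CH2:7][C:4](Cc2ccoc2)=[CH:1]1`. Here C5-C1 forms and C7-C4 forms, and the product is `C=C[C@@H]1C=C(Cc2ccoc2)CN1C`. This is the substituted carbon at unsubstituted carbon path. The other way is `C=C/[CH:5]=[N+:3](/C)[CH2-:7].c1cc(C[C:4]#[CH:1])co1>>C=C[C@H:5]1[N:3](C)[CH2:7][CH:1]=[C:4]1Cc1ccoc1`. Here C5-C4 forms and C7-C1 forms, and the product is `C=C[C@@H:5]1[C:4](Cc2ccoc2)=[CH:1][CH2:7][N:3]1C`. This is the substituted carbon at substituted carbon path. Each product holds a ring of five atoms with N3 in it.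

What would you guess from the drawing alone? The forecaster reasoned that the vinyl group would spread charge away from C5 and leave the larger orbital amplitude on C7. It reasoned that the substituent on C4 would push amplitude onto C1. Matching the largest amplitudes would pair C7 with C1, though the forecaster judged that this match would be weak. It also thought that C5 meeting C4 would bring the vinyl group and the furan-bearing arm up against each other. The forecaster expected that keeping those two groups apart would outweigh the match, and that the substituted carbon at unsubstituted carbon path would have the lower barrier. The forecaster judged that neither effect would be strong, and it guessed a gap to match.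

Unless something else is named, barriers are counted from the separated molecules and given in electronic energy, in the gas phase, at ωB97M-V/def2-TZVP//B3LYP-D3(BJ)/def2-SVP. As for the two barriers, the blind forecast that the substituted carbon at unsubstituted carbon path would have the lower barrier does not hold: the barrier in electronic energy above the separated molecules at ωB97M-V/def2-TZVP//B3LYP-D3(BJ)/def2-SVP in the gas phase on the substituted carbon at unsubstituted carbon path, 0.6 kcal/mol, is higher than that on the substituted carbon at substituted carbon path, -1.0 kcal/mol. The blind forecast of 2.0 kcal/mol for the gap by which the substituted carbon at unsubstituted carbon path would lie below the other, both barriers taken in electronic energy above the separated molecules at ωB97M-V/def2-TZVP//B3LYP-D3(BJ)/def2-SVP in the gas phase, came out 3.6 kcal/mol too large.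

Now walk along each path to its transition state, where the reacting atoms form a ring of five atoms. By bond order is meant the Wiberg bond order in the IAO basis, at B3LYP-D3(BJ)/def2-SVP. In the optimised structure for the pairing of C5 with C1, C5-C1 at the transition state of the substituted carbon at unsubstituted carbon path, 2.52 Å, is longer than C7-C4, 2.35 Å. How far have the two forming bonds come there? The two forming bonds have made 22% of their change in bond order on average at the transition state of the substituted carbon at unsubstituted carbon path. Now the pairing of C5 with C4: C5-C4 at the transition state of the substituted carbon at substituted carbon path, 2.63 Å, is longer than C7-C1, 2.30 Å. And the two forming bonds of this path? The two forming bonds have made 21% of their change in bond order on average at the transition state of the substituted carbon at substituted carbon path.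

Now set the two paths side by side. In the calculation, the barrier in electronic energy above the separated molecules at ωB97M-V/def2-TZVP//B3LYP-D3(BJ)/def2-SVP in the gas phase of the substituted carbon at substituted carbon path lies 1.6 kcal/mol below that of the substituted carbon at unsubstituted carbon path. The substituted carbon at substituted carbon path is favoured over the substituted carbon at unsubstituted carbon path, of the paths computed.

What sets the two transition states apart? Ask where they stand on the path: the transition state is early in both paths. Ask next how evenly the two forming bonds share the work: the synchronicity at the transition state of the substituted carbon at unsubstituted carbon path, 0.88, is larger than that at the transition state of the substituted carbon at substituted carbon path, 0.75. How do the products compare? The reaction energy in electronic energy between the separate, relaxed molecules of the two sides at ωB97M-V/def2-TZVP//B3LYP-D3(BJ)/def2-SVP in the gas phase on the substituted carbon at unsubstituted carbon path, -83.5 kcal/mol, and that on the substituted carbon at substituted carbon path, -84.3 kcal/mol, are about the same. Finally, repeat the comparison at the level of the geometries: the barrier in electronic energy above the separated molecules at B3LYP-D3(BJ)/def2-SVP in the gas phase on the substituted carbon at unsubstituted carbon path, -1.5 kcal/mol, is higher than that on the substituted carbon at substituted carbon path, -4.1 kcal/mol.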